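Note to self, start from the drawing: `COC(=O)[N:8]=[N+:7]=[N-:2].COC(OC)[C:5]#[CH:6]>>COC(=O)[n:8]1[n:7][n:2][cH:6][c:5]1C(OC)OC`. On the azide, N8 carries the ester group directly, N7 is the middle nitrogen with the formal plus charge, and N2 is the terminal nitrogen with the formal minus charge and no substituent. On the alkyne, C5 carries the dimethoxymethyl group and C6 carries only its hydrogen. Two bonds form, N8-C5 and N2-C6. The new ring holds N8, N7, N2, C6 and C5, so it has five members, and the ester group and the dimethoxymethyl group end up on neighbouring ring atoms.

The step drawn here, read from left to right, is a 1,3-dipolar cycloaddition of an azide to an alkyne.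

The saddle point and the minima on both sides were optimised at B3LYP-D3(BJ)/def2-SVP, and every other level here is a single point on those geometries. What does each of the other levels do to the barrier, and by how much? What are the barriers themselves? And what are the reaction energies? The setting, unless another is named: electronic energy, B3LYP-D3(BJ)/def2-SVP, the gas phase, with a barrier measured from the separated molecules.

I take the single points one at a time, beginning with the pair that shares a functional. For the first of them, set against B3LYP-D3(BJ)/def2-SVP, B3LYP/6-31G(d)//B3LYP-D3(BJ)/def2-SVP raises the barrier, counted from the separated molecules, by 5.4 kcal/mol; both barriers are in electronic energy in the gas phase. Swap the basis set and set against B3LYP-D3(BJ)/def2-SVP, B3LYP/def2-SVP//B3LYP-D3(BJ)/def2-SVP raises the barrier, counted from the separated molecules, by 6.7 kcal/mol; both barriers are in electronic energy in the gas phase. Now a different functional: set against B3LYP-D3(BJ)/def2-SVP, M06-2X/6-31G(d)//B3LYP-D3(BJ)/def2-SVP raises the barrier, counted from the separated molecules, by 4.5 kcal/mol; both barriers are in electronic energy in the gas phase. For the last level, set against B3LYP-D3(BJ)/def2-SVP, ωB97X-D/def2-SVP//B3LYP-D3(BJ)/def2-SVP raises the barrier, counted from the separated molecules, by 4.9 kcal/mol; both barriers are in electronic energy in the gas phase.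

Now the barriers, with the geometry's own level at the head of the list. The optimised saddle point carries an 11.1 kcal/mol barrier in electronic energy above the separated molecules at B3LYP-D3(BJ)/def2-SVP in the gas phase. Taking the single points in the order used above, the step has a 16.5 kcal/mol barrier in electronic energy above the separated molecules at B3LYP/6-31G(d)//B3LYP-D3(BJ)/def2-SVP in the gas phase. Swapping the basis set leaves a 17.8 kcal/mol barrier in electronic energy above the separated molecules at B3LYP/def2-SVP//B3LYP-D3(BJ)/def2-SVP in the gas phase. The next level brings a 15.6 kcal/mol barrier in electronic energy above the separated molecules at M06-2X/6-31G(d)//B3LYP-D3(BJ)/def2-SVP in the gas phase. And the last one has a 16.0 kcal/mol barrier in electronic energy above the separated molecules at ωB97X-D/def2-SVP//B3LYP-D3(BJ)/def2-SVP in the gas phase.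

Same walk for the two ends of the step, azide and alkyne on one side and the ring product on the other. The geometry's own level has a reaction energy of -69.6 kcal/mol in electronic energy between the separate, relaxed molecules of the two sides at B3LYP-D3(BJ)/def2-SVP in the gas phase. The next entry is a reaction energy of -63.9 kcal/mol in electronic energy between the separate, relaxed molecules of the two sides at B3LYP/6-31G(d)//B3LYP-D3(BJ)/def2-SVP in the gas phase. With the basis set swapped, the step has a reaction energy of -62.4 kcal/mol in electronic energy between the separate, relaxed molecules of the two sides at B3LYP/def2-SVP//B3LYP-D3(BJ)/def2-SVP in the gas phase. Then comes a reaction energy of -74.5 kcal/mol in electronic energy between the separate, relaxed molecules of the two sides at M06-2X/6-31G(d)//B3LYP-D3(BJ)/def2-SVP in the gas phase. The list closes with a reaction energy of -75.5 kcal/mol in electronic energy between the separate, relaxed molecules of the two sides at ωB97X-D/def2-SVP//B3LYP-D3(BJ)/def2-SVP in the gas phase. Outside that comparison, ωB97M-V/def2-TZVP, which benchmarks usually find more accurate, gives this step a barrier of 18.5 kcal/mol and a reaction energy of -67.8 kcal/mol on the same geometries.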